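You start from the drawing, with the groups on and next to the reacting atoms: `COc1ccccc1C[CH:1]=[O+:4][BH3-:6]>>COc1ccccc1C[CH2:1][O:4][BH2:6]`. The step drawn here, read from left to right, is a hydride shift from boron to carbon in the Lewis adduct of a borane and a carbonyl compound. What do you see at C1? It is the carbon of an aldehyde group, with one hydrogen of its own, a double bond to O4 and a methylene group that links it to a benzene ring. That ring carries a methoxy group on the carbon next to the one holding the methylene group. And at the other end of the double bond? O4 is bonded to B6 and bears a formal plus charge. B6 holds three hydrogens, H6 among them, and bears a formal minus charge. You have one molecule on each side, neutral overall. What stands on the right? The product is an alkoxyborane. C1 now holds two hydrogens, its own and the former H6, beside the methylene group. O4 links C1 to B6, and B6 holds two hydrogens. Neither O4 nor B6 bears a formal charge there. Which bond is new? H6-C1 forms. Which bond is gone? B6-H6 breaks. And the bond between the carbon and the oxygen? C1-O4 drops to a single bond. Electronic energies in the gas phase are used throughout; each reaction energy is taken between the reactant and the product, each at its lowest located minimum; only the level of the energy changes: the geometries are those of B3LYP-D3(BJ)/def2-SVP. This step's reaction energy is -38.2 kcal/mol at B3LYP-D3(BJ)/def2-SVP and -37.0 kcal/mol at B3LYP-D3(BJ)/def2-TZVP; that is a shift of +1.2 kcal/mol. In this class, with 253 steps counted, the median shift is +1.1 kcal/mol, with eight of ten between +0.3 kcal/mol and +1.5 kcal/mol; this step, one of those counted, lies inside that span. As to a further step of the class, the reaction energy at B3LYP-D3(BJ)/def2-TZVP is estimated as the one at B3LYP-D3(BJ)/def2-SVP plus 1.1 kcal/mol, usually to within 0.8 kcal/mol (how far the span above reaches from its median); the margin is on the shift between the two levels alone, not on how accurate either level is. Applied to this step, the rule turns -38.2 kcal/mol into -37.1 kcal/mol (plus 1.1 kcal/mol); at B3LYP-D3(BJ)/def2-TZVP the calculation gives -37.0 kcal/mol; the difference, 0.1 kcal/mol, is inside the margin.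

How often such an estimate holds was counted on some computed cases of the class; for further cases it may hold less often.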